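Student: In `COC(=O)[C:2]1=[C:3](c2cccc(F)c2)[C@@H:4]2O[C@H:8]1[CH:1]=[CH:9]2>>COC(=O)[c:2]1[c:3](-c2cccc(F)c2)[cH:4]o[cH:8]1.[CH:9]#[CH:1]`, which bonds have to change, and what does the calculation say about this step?

Tutor: Two bonds have to break, C4-C9 and C8-C1, and no pair of atoms that stands apart on the left ends up joined on the right. As drawn, from left to right, this step is a retro-Diels-Alder loss of an alkyne from a 7-oxanorbornadiene to a furan. The reactant is a bicycle: a six-membered carbon ring with one oxygen atom bridging two opposite corners. Those corners are C4 and C8, and each of them carries one hydrogen. Two carbon paths run between them. One path goes through C3 and C2, which share a double bond; C2 carries the methyl ester group, and C3 carries a phenyl ring with a fluorine meta to its point of attachment. The other path goes through C9 and C1, also joined by a double bond, and each of these two carbons carries one hydrogen. Once C4-C9 and C8-C1 are gone, that second pair leaves as a molecule of its own, acetylene, with C1-C9 drawn as a triple bond. The other product is a furan, a five-membered ring of one oxygen and four carbons. Its carbons are C4, C3, C2 and C8. In that ring C4-C3 rises to a double bond, C2-C8 rises to a double bond, and C3-C2 drops to a single bond.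

The geometries come from B3LYP-D3(BJ)/def2-SVP and stay the same at both levels; all energies are electronic energies in the gas phase; a reaction energy is the difference between the separate, relaxed molecules of the two sides. From B3LYP-D3(BJ)/def2-SVP to B3LYP-D3(BJ)/def2-TZVP this step's reaction energy goes from 19.5 kcal/mol to 14.5 kcal/mol, a shift of -5.0 kcal/mol. Over 242 counted steps of this class, the shift has a median of -4.5 kcal/mol, eight of ten from -6.1 kcal/mol to -3.8 kcal/mol; among those counted, this step lies inside that span. On a further step of the class, the class's rule gives that step's reaction energy at B3LYP-D3(BJ)/def2-TZVP as the one at B3LYP-D3(BJ)/def2-SVP less 4.5 kcal/mol; 1.6 kcal/mol is the margin (how far that span reaches from its median); the margin is on the shift between the two levels alone, not on how accurate either level is. For this step the rule yields 19.5 kcal/mol less 4.5 kcal/mol, that is 15.0 kcal/mol; the calculation at B3LYP-D3(BJ)/def2-TZVP has 14.5 kcal/mol, 0.5 kcal/mol away, inside the margin.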